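The reactant `[NH2:4]c1[nH:6]ccc1O` is a five-membered ring that holds one nitrogen, N6, which carries the hydrogen H6. The ring carbon next to N6 bears an exocyclic amino group, whose nitrogen is N4, and the carbon beyond that one bears a hydroxyl group. N6 and N4 are thus attached to one and the same carbon. In the product `[NH3+:4][c-]1[n:6]ccc1O` the former H6 sits on N4, which is drawn with a positive formal charge, while the carbon between the two nitrogens is drawn with a negative one. Two bonds change: N6-H6 breaks and N4-H6 forms. The reacting atoms close a ring of four atoms at the transition state, made of N6, H6, N4 and the carbon that joins the two nitrogens. No second molecule is present to hand the hydrogen over.

What would one expect from these structures alone? The forecaster reasoned that the hydrogen would have to pass through a pinched four-membered arrangement, and it reasoned that such a shift should be costly. The forecaster judged that the charge-separated product should lie high above the neutral reactant, since the protonated amino group would give up its conjugation with the ring. The forecaster concluded that the transition state would therefore be late. In such a saddle point the forecaster expected the bond to N6 to be long before the bond to N4 is short, so that the breaking would come before the forming. The forecaster pictured both changes across a single saddle point with no intermediate, so that the path would run in one stage. The pinched ring and the unfavourable product were expected to set the height of the barrier.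

To follow the path, two conventions are needed. For the energies, unless something else is named, an energy here is an electronic energy at B3LYP-D3(BJ)/def2-SVP in the gas phase, and a barrier is counted from the minimum at the reactant end of the path. For the electronic quantities, the charges are IAO charges and the bond orders are of Wiberg's kind, in the IAO basis.

The place to look at is H6 between its two nitrogens at the top of the profile: 47% into the stretch of the path in which the bonds change, the electronic energy at B3LYP-D3(BJ)/def2-SVP in the gas phase stands at 51.9 kcal/mol above the minimum at the reactant end of the path; N4-H6 is 1.29 Å long (bond order 0.48), N6-H6 is 1.41 Å long (0.39). On the location of the saddle point, the transition state lies at 47% of the stretch of the path in which the bonds change. With respect to the position, the blind forecast that the transition state would be late does not hold: judged by how far the bond changes have come, the transition state is central. How far each bond has come there is a separate question: at the transition state, N6-H6 and N4-H6 are about equally far along. The midpoints of the two changes can be set side by side: N6-H6 is half changed at 43% of the stretch of the path in which the bonds change, and N4-H6 is half changed at 44% of that stretch. On the sequence, the blind forecast that N6-H6 would change before N4-H6 along the path stays open: the calculation does not settle it.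

Beyond the saddle point the thing to watch is the distance of H6 from the ring nitrogen and its hold on the amino nitrogen: 76% into the stretch of the path in which the bonds change, the electronic energy at B3LYP-D3(BJ)/def2-SVP in the gas phase stands at 44.3 kcal/mol above the minimum at the reactant end of the path; N4-H6 is 1.06 Å long (bond order 0.75), N6-H6 is 1.81 Å long (0.12). As for the form of the profile, the blind forecast that the path would run in one stage holds: the path runs in one stage.

There remains the height of the climb. The calculation gives a barrier of 51.9 kcal/mol in electronic energy above the minimum at the reactant end of the path at B3LYP-D3(BJ)/def2-SVP in the gas phase. A second treatment on the same geometries gives a barrier of 53.2 kcal/mol in electronic energy above the minimum at the reactant end of the path at ωB97M-V/def2-TZVP//B3LYP-D3(BJ)/def2-SVP in the gas phase. On the height, the blind forecast of 52.0 kcal/mol for the barrier in electronic energy above the minimum at the reactant end of the path at B3LYP-D3(BJ)/def2-SVP in the gas phase came out 0.1 kcal/mol too high, which counts as a hit.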